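Read off the drawing, the reacting atoms and their neighbours are these: `Fc1ccc(-c2ccc[n:7]c2)cc1.C[C:1](=[O:8])[O:3][OH:5]>>Fc1ccc(-c2ccc[n+:7]([O-:5])c2)cc1.C[C:1]([OH:8])=[O:3]`. The step drawn here, read from left to right, is an oxidation of a pyridine at nitrogen to its N-oxide by a peracid.

On the left, the pyridine `Fc1ccc(-c2ccc[n:7]c2)cc1` has a bare ring nitrogen, N7: it carries neither hydrogen nor substituent, and its two neighbours are ring carbons, each with a hydrogen on it. The ring's one substituent, a phenyl ring with fluorine para to the link, stands on the carbon beyond one of those neighbours, meta to N7. The peracid `C[C:1](=[O:8])[O:3][OH:5]` is peracetic acid. Its chain runs from a methyl group to C1, which is double-bonded to O8 and single-bonded to O3, then on through O3 to O5, and O5 carries H5. O5 is the end oxygen of that chain, and it is the one that N7 takes up.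

On the right stand two molecules. `[O-:5][n+:7]1cccc(-c2ccc(F)cc2)c1` is the N-oxide, with a formal plus charge on N7 and a formal minus charge on O5. `C[C:1](=[O:3])[OH:8]` is acetic acid, whose hydroxyl oxygen is O8 and whose carbonyl oxygen is O3.

Two bonds are new on the product side, N7-O5 and H5-O8. Two are gone, O5-H5 and O5-O3. O5 passes from O3 to N7, and H5 passes from O5 to O8. Within the acid, O3-C1 rises to a double bond and C1-O8 drops to a single bond.

One set of geometries, optimised at B3LYP-D3(BJ)/def2-SVP, serves both levels; electronic energies in the gas phase are used throughout; each reaction energy is taken between the separate, relaxed molecules of the two sides. For this step the calculation gives a reaction energy of -25.6 kcal/mol at B3LYP-D3(BJ)/def2-SVP and of -21.7 kcal/mol at ωB97M-V/def2-TZVP; the shift is +3.9 kcal/mol. Over 58 counted steps of this class, the same change of level shifts the reaction energy by +4.1 kcal/mol in the median, by +3.8 kcal/mol to +5.0 kcal/mol in eight of ten; this step, one of those counted, lies inside that span. For a further step of this class, its reaction energy at B3LYP-D3(BJ)/def2-SVP plus 4.1 kcal/mol stands for the one at ωB97M-V/def2-TZVP; the margin is 0.9 kcal/mol, as far as that span reaches from the median; it is the shift's spread that the margin measures: how near either level comes to the true value is another matter. For this step the rule yields -25.6 kcal/mol plus 4.1 kcal/mol, that is -21.5 kcal/mol, against -21.7 kcal/mol at ωB97M-V/def2-TZVP; the difference, 0.2 kcal/mol, is inside the margin.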